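Start with the drawing, and keep your eye on the groups around the reacting atoms: `CO/[C:6](=[C:2](\C)[CH-:7][N+:4]#[C:8]C)[CH3:1]>>CO[C:6](/[C:2](C)=[CH:7]\[N:4]=[CH:8]\C)=[CH2:1]`. What do you see? C1 is the carbon of a methyl group on C6, and H1 is one of its hydrogens. C6 also carries a methoxy group and is double-bonded to C2, which has a methyl group of its own. Next comes C7, with the formal negative charge, then N4, with the formal positive charge, and finally C8, which bears another methyl group. Walk along that chain from C1 to C8, and you can see that H1 has to get from one end to the other.

The step drawn here, read from left to right, is a [1,6] shift of hydrogen from a methyl group, cis to the dipole on the far carbon of the vinyl group, to the nitrile carbon of a C-vinyl nitrile ylide, giving a 2-azatriene.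

So what must change? H1-C8 forms and H1-C1 breaks. Compare the two drawings and you also find that C1-C6 rises to a double bond, C2-C7 rises to a double bond, C6-C2 drops to a single bond, and N4-C8 drops from a triple to a double bond.

Now go to the saddle point. How long are the two bonds to hydrogen there? The transition state has lengths of 1.47 Å for H1-C8 and 1.29 Å for H1-C1 at the transition state. For scale, the reactant has H1-C1 measuring 1.10 Å at the reactant end of the path, and the product has H1-C8 measuring 1.11 Å at the product end of the path.

Before you ask how far each bond has come, you need a yardstick: the bond orders are of Wiberg's kind, in the IAO basis and the charges are IAO charges, at B3LYP-D3(BJ)/def2-SVP. Which of the two has come further? H1-C8 has covered 40% of the way to its product bond order at the transition state, and H1-C1 has covered 42% of the way to its product bond order. H1-C1 and H1-C8 are about equally far along at the transition state. The calculation puts a synchronicity of 0.98 at the transition state.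

What about the carbon skeleton? The optimised saddle point has a bond order of 1.22 for C1-C6 at the transition state, a bond order of 1.29 for C2-C7 and a bond order of 1.43 for C6-C2.

Does H1 change its charge on the way? The calculation places 0.13 e on H1 at the reactant end of the path and 0.13 e on H1 at the transition state.

Where does this point lie between reactant and product? The transition state is central, and the path runs in one stage.

Now you can ask about energies. Unless something else is named, an energy here is a free energy (harmonic, 1 M) at ωB97X-D/def2-SVP on geometries from B3LYP-D3(BJ)/def2-SVP in the gas phase and a barrier is counted from the minimum at the reactant end of the path. How high is the climb? The calculation gives a barrier of 9.7 kcal/mol above the minimum at the reactant end of the path, in free energy (harmonic, 1 M) at ωB97X-D/def2-SVP//B3LYP-D3(BJ)/def2-SVP in the gas phase. And where does the step end? It closes with a reaction energy that comes to -22.1 kcal/mol between the minima at the two ends of the path, in free energy (harmonic, 1 M) at ωB97X-D/def2-SVP//B3LYP-D3(BJ)/def2-SVP in the gas phase.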